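Student: How close can somebody come to the barrier and the transition state of `C[O:5][CH2:2]C[O:7][N:6]=O>>C1[O:7][CH2:2]1.C[O:5][N:6]=O` from the drawn structures alone?

Tutor: Let us begin with what the forecaster had and what it lacked. It had the reactant `C[O:5][CH2:2]C[O:7][N:6]=O`, the two products `C1[O:7][CH2:2]1` and `C[O:5][N:6]=O`, and the list of bonds that change. It had no energy, no optimised geometry and no bond order. From the drawing anyone can read the following. C2 carries the methoxy oxygen O5, and the neighbouring carbon carries the nitrite oxygen O7, which is bonded to N6. The bonds C2-O5 and O7-N6 break. The bonds C2-O7 and O5-N6 form. The product `C1CO1` is a ring of three atoms as drawn.

The forecaster reasoned that C2 would have to change oxygens from within a ring that is only just closing, so that the entering oxygen could not approach from the opposite side of the leaving one. It also thought the passage of the nitroso nitrogen from one oxygen to the other would be geometrically awkward. The forecaster argued that neither migration would get help from delocalised charge beyond the nitroso group. From these points it expected a very demanding climb. The forecaster judged that an open-chain ether would be traded for a costlier small ring, so that the products should lie above the reactant. It inferred that the transition state should therefore come late. For the two bonds at nitrogen it expected the new one to O5 to be fairly developed and the old one to O7 to be stretched beyond its resting length.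

Now to the optimised saddle point, where the four reacting atoms C2, O5, N6 and O7 make a ring of four atoms. The motion across it has a single imaginary frequency of 577i cm-1. Take the new bond at nitrogen: the geometry has O5-N6 measuring 1.83 Å at the transition state, against O5-N6 measuring 1.38 Å at the product end of the path. On that distance, the blind forecast of 1.85 Å for O5-N6 at the transition state came out 0.02 Å too long, which counts as a hit. The old bond at nitrogen starts with O7-N6 measuring 1.42 Å at the reactant end of the path, and the saddle point shows O7-N6 measuring 2.05 Å at the transition state. The forecast of 1.95 Å for O7-N6 came out 0.10 Å too short, which counts as a hit. At carbon the calculation finds C2-O7 measuring 1.98 Å and C2-O5 measuring 2.20 Å.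

Lengths are one way to ask how far the bonds have come, and bond orders are another. A word on definitions: the bond orders are of Wiberg's kind, in the IAO basis and the charges are IAO charges, at B3LYP-D3(BJ)/def2-SVP. For the two new bonds, the bond order of O5-N6 at the transition state, 0.54, and that of C2-O7, 0.49, are about the same. For the two old ones, the bond order of O7-N6 at the transition state, 0.31, and that of C2-O5, 0.29, are about the same. Over all of them, the four forming and breaking bonds have made 60% of their change in bond order on average at the transition state. Regarding the place of the saddle point on the path, the blind forecast that the transition state would be late does not hold: this is a central transition state.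

The energy remains. By convention, barriers are counted from the minimum at the reactant end of the path; unless something else is named they are given in electronic energy, in the gas phase, at ωB97M-V/def2-TZVP//B3LYP-D3(BJ)/def2-SVP. The step has a reaction energy in electronic energy between the minima at the two ends of the path at ωB97M-V/def2-TZVP//B3LYP-D3(BJ)/def2-SVP in the gas phase that comes to 22.4 kcal/mol. The climb to the saddle point comes out as a barrier of 90.8 kcal/mol in electronic energy above the minimum at the reactant end of the path at ωB97M-V/def2-TZVP//B3LYP-D3(BJ)/def2-SVP in the gas phase. As for the height, the blind forecast of 58.0 kcal/mol for the barrier in electronic energy above the minimum at the reactant end of the path at ωB97M-V/def2-TZVP//B3LYP-D3(BJ)/def2-SVP in the gas phase came out 32.8 kcal/mol too low.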